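`[H]/N=[CH:4]/[N:7](C)[C:5](=O)[OH:2]`

Let us draw the ring in which the bonds change: C4, N7, C5 and O2, the four reacting atoms that close up into a ring at the saddle point. In the reactant `[H]/N=[CH:4]/[N:7](C)[C:5](=O)[OH:2]`, N7 carries a methyl group and is bonded both to C4 of the imine arm and to C5 of the carboxyl group. O2 is the hydroxyl oxygen on C5. The products are `C[N:7]=[C:5]=O` and `[H]/N=[CH:4]/[OH:2]`.

We read the changes off the two drawings. O2 ends up on the imine carbon, which means that C4-O2 forms. The bond N7-C4 breaks, and C5-O2 breaks as well. What stays of the carboxyl group remains attached to N7, and N7-C5 rises to a double bond. The hydroxyl group travels as a whole from one carbon to the other, across the nitrogen that joins them.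

How high is the saddle point of such a four-atom exchange? And how does the number depend on the level at which we ask for it? Before any energy goes on the board we fix our convention: what follows is electronic energy at B3LYP-D3(BJ)/def2-SVP in the gas phase wherever nothing else is named, with each barrier counted from the minimum at the reactant end of the path. The saddle point and the minima on both sides of it were optimised there, and every other level is a single point on those structures.

At the geometry's own level we write down an 80.3 kcal/mol barrier in electronic energy above the minimum at the reactant end of the path at B3LYP-D3(BJ)/def2-SVP in the gas phase. For the energy between the two ends, the same calculation gives a reaction energy of 24.6 kcal/mol in electronic energy between the minima at the two ends of the path at B3LYP-D3(BJ)/def2-SVP in the gas phase.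

Now we turn to the second level on our board. That yields a 79.9 kcal/mol barrier in electronic energy above the minimum at the reactant end of the path at B3LYP/def2-SVP//B3LYP-D3(BJ)/def2-SVP in the gas phase. As for the shift, set against B3LYP-D3(BJ)/def2-SVP, B3LYP/def2-SVP//B3LYP-D3(BJ)/def2-SVP moves the barrier, counted from the minimum at the reactant end of the path, by 0.4 kcal/mol, which counts as about the same, both in electronic energy in the gas phase. The ends of the path are then separated by a reaction energy of 23.5 kcal/mol in electronic energy between the minima at the two ends of the path at B3LYP/def2-SVP//B3LYP-D3(BJ)/def2-SVP in the gas phase.

Then comes the third level on our board. Here we find an 82.9 kcal/mol barrier in electronic energy above the minimum at the reactant end of the path at M06-2X/def2-TZVP//B3LYP-D3(BJ)/def2-SVP in the gas phase, and alongside it a reaction energy of 24.8 kcal/mol in electronic energy between the minima at the two ends of the path at M06-2X/def2-TZVP//B3LYP-D3(BJ)/def2-SVP in the gas phase. For the comparison with our starting point, set against B3LYP-D3(BJ)/def2-SVP, M06-2X/def2-TZVP//B3LYP-D3(BJ)/def2-SVP raises the barrier, counted from the minimum at the reactant end of the path, by 2.6 kcal/mol, both in electronic energy in the gas phase.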